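We begin at the reactant end of the path, and we write the whole step on the board: `C[C:6]([C+](C(F)(F)F)[CH:8]=[CH2:3])=[CH2:4]>>C[C:6]1=C(C(F)(F)F)[CH+:8][CH2:3][CH2:4]1`. Let us take our time over the left-hand side, atom by atom. For all that comes, by bond order is meant the Wiberg bond order in the IAO basis.

On the left, a central carbon carries the trifluoromethyl group and the formal positive charge. To one side of it stands C8, which bears one hydrogen and is double-bonded to the methylene carbon C3. To the other side stands C6, which bears a methyl group and is double-bonded to the methylene carbon C4. We trace the chain with a finger: C3, C8, the central carbon, C6, C4, five carbons with the cation at the middle. C3 and C4 are its two ends, and each carries two hydrogens on both sides of the arrow.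

Now the right-hand side. C3-C4 forms in this step. In the drawing, C3-C8 drops to a single bond, and C6-C4 drops to a single bond. The right-hand structure holds a five-membered carbon ring. Its formal positive charge stands on C8, and its double bond joins C6 to the carbon with the trifluoromethyl group. The methyl group and the trifluoromethyl group stay on the same carbons throughout the drawing.

The step drawn here, read from left to right, is a 4 pi electrocyclic ring closure of a pentadienyl cation.

We now want distances and energies along the path. The level is B3LYP-D3(BJ)/def2-SVP in the gas phase and the energies are given in electronic energy, unless something else is named; a barrier is counted from the minimum at the reactant end of the path. The pair of atoms to watch is C3 and C4, the two methylene carbons. At 1% of the stretch of the path in which the bonds change the electronic energy at B3LYP-D3(BJ)/def2-SVP in the gas phase is 0.5 kcal/mol above the minimum at the reactant end of the path, with C3-C4 at 2.72 Å (bond order 0.18).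

Where does the transition state lie? The transition state comes at 24% of the stretch of the path in which the bonds change.

How high is the barrier? The path has a barrier of 1.2 kcal/mol in electronic energy above the minimum at the reactant end of the path at B3LYP-D3(BJ)/def2-SVP in the gas phase. Beside it stands a barrier of 0.5 kcal/mol in electronic energy above the minimum at the reactant end of the path at ωB97M-V/def2-TZVP//B3LYP-D3(BJ)/def2-SVP in the gas phase.

How far has the bond change come at the transition state? Judged by how far the bond change has come at the transition state, 17% (under 40% early, over 60% late), the transition state is early; the per cent of the stretch says where it lies on the way, which is another measure. Along the path the bonds change in one stage.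

At what point of the stretch does the new bond stand midway in its change? C3-C4 is half changed at 56% of the stretch of the path in which the bonds change.

We go back to C3 and C4 once more, the atoms we started with. At 97% of the stretch of the path in which the bonds change the electronic energy at B3LYP-D3(BJ)/def2-SVP in the gas phase is 27.6 kcal/mol below the minimum at the reactant end of the path, with C3-C4 at 1.59 Å (bond order 0.95). At 97% of that stretch the path is not yet at its end: the energy there lies 7.8 kcal/mol above the minimum at the product end of the path. The step has a reaction energy in electronic energy between the minima at the two ends of the path at B3LYP-D3(BJ)/def2-SVP in the gas phase that comes to -35.4 kcal/mol.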